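`C[C:3]#[N+:4][C-:9](C)[C:6](C)=[O:8]`

The question is what happens to the ring closure of an open-chain ketone bearing a triply bonded carbon-nitrogen unit when the group on C9 is changed from methyl to cyclopentyl.

The methyl member is drawn as `C[C:3]#[N+:4][C-:9](C)[C:6](C)=[O:8]>>C[c:3]1[n:4][c:9](C)[c:6](C)[o:8]1`. Reading along the chain of the reactant, C3 carries a methyl group and is triply bonded to N4, which bears the formal positive charge. N4 is joined to C9, which bears the formal negative charge and the group that varies. C9 is joined to C6, and C6 carries a second methyl group and a double bond to O8. The cyclopentyl member is `C[C:3]#[N+:4][C-:9]([C:6](C)=[O:8])C1CCCC1`. Its cyclopentyl group stands on C9 in the place of the methyl group, and everything else in the molecule is as before.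

Now the bonds. The one bond that forms is C3-O8, and it closes the ring. The bonds C9-C6, C3-N4 and C6-O8 stay in place and change their order. The varied group therefore stands on C9, an end of C9-C6, and on neither end of the new bond. N4 lies between C9 and C3, and C6 lies between C9 and O8, which places the group one atom away from each end of C3-O8.

Three questions are open. How high is the barrier to closure in each member? What does the transition state look like in each? Where does each step end?

The barrier comes first, and the level is ωB97M-V/def2-TZVP//B3LYP-D3(BJ)/def2-SVP in the gas phase and the energies are given in electronic energy, unless something else is named; a barrier is counted from the reactant at its lowest located minimum. In the calculation, from the methyl member to the cyclopentyl member the barrier in electronic energy above the reactant at its lowest located minimum at ωB97M-V/def2-TZVP//B3LYP-D3(BJ)/def2-SVP in the gas phase goes up by 1.8 kcal/mol, from 1.4 kcal/mol to 3.2 kcal/mol.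

Next comes the transition state of each member. The bond orders are of Wiberg's kind, in the IAO basis and the charges are IAO charges, at B3LYP-D3(BJ)/def2-SVP. On the position of the saddle point along the path, the transition state is early in both members.

The new bond joins C3 and O8, and these two atoms are the place to look at the charge. What does each carry at the saddle point in the two members? The calculation answers with a plain comparison: the two members are about the same in the charge on C3 and the charge on O8, all at the transition state.

The step ends in the closed rings `Cc1nc(C)c(C)o1` and `Cc1nc(C2CCCC2)c(C)o1`. For the step as a whole, the reaction energy in electronic energy between the separate, relaxed molecules of the two sides at ωB97M-V/def2-TZVP//B3LYP-D3(BJ)/def2-SVP in the gas phase for the methyl member, -52.3 kcal/mol, is lower than that for the cyclopentyl member, -50.7 kcal/mol.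

For the barriers at the level of the geometries, the barrier in electronic energy above the reactant at its lowest located minimum at B3LYP-D3(BJ)/def2-SVP in the gas phase for the methyl member, 2.1 kcal/mol, is lower than that for the cyclopentyl member, 4.5 kcal/mol.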